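In `CC[CH:9]=[N+:3]=[N-:4].CS[CH:6]=[CH2:8]>>CC[C@H:9]1[N:3]=[N:4][C@@H:6](SC)[CH2:8]1`, an ethyl group and a hydrogen sit on C9, the carbon end of the diazo compound, while a methylsulfanyl group and a hydrogen sit on C6 of methyl vinyl sulfide, and C8 is the methylene end of that alkene. As drawn, from left to right, this step is a 1,3-dipolar cycloaddition of a diazo compound to an alkene. The diazo compound carries a positive formal charge on its central nitrogen, N3, and a negative formal charge on its terminal nitrogen, N4. The product, `CC[C@@H:9]1[CH2:8][C@H:6](SC)[N:4]=[N:3]1`, is an uncharged five-membered ring of three carbons and two nitrogens. Two bonds form: C9-C8 joins the ethyl-bearing carbon to the methylene end, and N4-C6 joins the terminal nitrogen to the sulfur-bearing carbon. C9-N3 drops to a single bond, and C8-C6 drops to a single bond. C9 and C6 are stereocentres in the product, with C8 as the methylene between them. Each reaction energy is taken between the separate, relaxed molecules of the two sides; the energies are electronic, in the gas phase; the geometries come from B3LYP-D3(BJ)/def2-SVP and stay the same at both levels. This step's reaction energy reads -38.5 kcal/mol at M06-2X/def2-TZVP and -42.1 kcal/mol at ωB97M-V/def2-TZVP: the reaction energy shifts by -3.6 kcal/mol. Within the class, over 719 counted steps, the shift has its median at -4.3 kcal/mol; -4.9 kcal/mol to -3.6 kcal/mol holds eight of ten; this step is among those counted and lies at the upper end of that span. For a further step in this class, the estimate of the reaction energy at ωB97M-V/def2-TZVP is the value at M06-2X/def2-TZVP less 4.3 kcal/mol; the margin is 0.7 kcal/mol, as far as that span reaches from the median; it is the shift's spread that the margin measures: how near either level comes to the true value is another matter. On this step: -38.5 kcal/mol less 4.3 kcal/mol gives -42.8 kcal/mol, against -42.1 kcal/mol at ωB97M-V/def2-TZVP, 0.7 kcal/mol away, inside the margin.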